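Begin at the reactant end of the path, before any bond has started to change. The step as drawn is `O=[C:2]([CH:9]=[N+:8]=[N-:4])[CH2:1]Cc1c(F)c(F)c(F)c(F)c1F>>[N:4]#[N:8].O=[C:2]=[CH:9][CH2:1]Cc1c(F)c(F)c(F)c(F)c1F`. As drawn, from left to right, this step is a Wolff rearrangement.

What do you have on the left? One molecule, a diazo ketone, and you should take it atom by atom. C2 is the carbonyl carbon: it carries the oxygen by a double bond and has two carbon neighbours, C9 and C1. C9 is the diazo carbon: it bears one hydrogen and is joined to C2 and, by a double bond, to N8. N8 carries the formal positive charge, and the terminal N4 carries the formal negative charge. C1 is a methylene carbon with two hydrogens, bonded to C2 and to a second methylene group.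

What hangs on that second methylene? A benzene ring of six carbons, and each of its five remaining positions carries a fluorine atom. The fluorines stand on the ring alone, and the ring is attached one carbon away from C1. C1, C2 and C9 bear only the groups you have just met.

And on the right? Two molecules. One is dinitrogen, made of N4 and N8. The other is a ketene: C2 carries the oxygen and is doubly bonded to C9, and C9 carries the chain that begins at C1. Both are drawn without formal charges, and no nitrogen remains on the ketene.

Which bonds change? Compare the two sides and read them off. C1-C9 forms, and it is the one new bond. C1-C2 breaks and C9-N8 breaks, so two bonds are lost. C2-C9, a single bond on the left, rises to a double bond. N8-N4, a double bond on the left, rises to a triple bond.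

What stays as drawn? The hydrogen on C9, the two hydrogens on C1 and the oxygen on C2 all keep their places. The second methylene and the fluorinated ring come through untouched, attached to C1 on both sides. All of these changes belong to the same step.

Energies are electronic, at B3LYP-D3(BJ)/def2-SVP in the gas phase, counted from the minimum at the reactant end of the path; how far a bond has come means the share made of its change in Wiberg bond order between the path's two ends. 44.7 kcal/mol up to the saddle point, -24.3 kcal/mol from end to end of the path. At the saddle point C1-C9 measures 2.21 Å (bond order 0.19), C1-C2 measures 1.60 Å (bond order 0.80) and C9-N8 measures 2.23 Å (bond order 0.19). There the three forming and breaking bonds have come 41% of their way on the mean; in its class, 90 steps computed alike, the median is 40% and eight of ten lie between 39% and 41%: this step lies at the upper edge of that span, within a point of its end. Up to a reaction energy of -23.2 kcal/mol, their median, these steps make up the more downhill half, with saddle points at a median of 40%; the other half at 40%: within a point of each other: in this class the two halves do not part; this step is of the more downhill half. Its class beside two others computed alike, in the order of their median reaction energies; each gives that median and the median of how far the bonds have come at the saddle points: 196 steps of the kind a retro-Diels-Alder loss of dinitrogen from the bicyclic adduct of an azine and an alkene: -35.2 kcal/mol, 39%; this step's own class, 90 steps: -23.2 kcal/mol, 40%; 90 steps of the kind a retro-Diels-Alder loss of an alkyne from a 7-oxanorbornadiene to a furan: +11.2 kcal/mol, 60%. A next step of this step's class has one point to allow for around the class's median: eight of ten or more of its steps keep within that. With the geometries unchanged, a better level, ωB97M-V/def2-TZVP, gives this step a barrier of 34.6 kcal/mol and a reaction energy of -34.7 kcal/mol. At ωB97M-V/def2-TZVP the median reaction energy for this step's class would be about -33 kcal/mol in place of -23.2 kcal/mol.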